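In `CC/[CH:3]=[CH:9]/[CH2:8][O:6][C:2](OC)=[CH2:4]` the atom C2 carries a methoxy group, the terminal methylene C4 and the oxygen O6. O6 is joined through the methylene C8 to the alkene carbons C9 and C3, and C3 bears an ethyl group. On the way to `CC[C@H:3]([CH2:4][C:2](OC)=[O:6])[CH:9]=[CH2:8]` the bond C4-C3 forms and the bond O6-C8 breaks. C2-O6 rises to a double bond, as does C8-C9, whereas C4-C2 drops to a single bond and C9-C3 drops to a single bond. The reacting atoms form a ring of six atoms at the transition state, in the chair shape.

From the structures one would expect a strongly favourable step. The forecaster reasoned that the new carbonyl group should outweigh the bonds given up. It thought that the vinyl group, now terminal, should cost something against that gain. For the barrier, the forecaster argued that the methoxy group on C2 should ease the rearrangement, and it expected some resistance from the ethyl group on C3.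

An energy needs a convention: barriers are counted from the reactant at its lowest located minimum; unless something else is named they are given in electronic energy, in the gas phase, at ωB97M-V/def2-TZVP//B3LYP-D3(BJ)/def2-SVP. The calculation finds a 24.8 kcal/mol barrier in electronic energy above the reactant at its lowest located minimum at ωB97M-V/def2-TZVP//B3LYP-D3(BJ)/def2-SVP in the gas phase. On the height of the saddle point: the blind forecast of 28.0 kcal/mol for the barrier in electronic energy above the reactant at its lowest located minimum at ωB97M-V/def2-TZVP//B3LYP-D3(BJ)/def2-SVP in the gas phase was 3.2 kcal/mol too high. The blind forecast of -21.0 kcal/mol for the reaction energy in electronic energy between the separate, relaxed molecules of the two sides at ωB97M-V/def2-TZVP//B3LYP-D3(BJ)/def2-SVP in the gas phase was 14.0 kcal/mol too high; the computed value is a -35.0 kcal/mol reaction energy in electronic energy between the separate, relaxed molecules of the two sides at ωB97M-V/def2-TZVP//B3LYP-D3(BJ)/def2-SVP in the gas phase.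

The same saddle point can be quoted in other kinds of energy. With the vibrational ground level included, going from electronic energy to electronic energy with zero-point energy at B3LYP-D3(BJ)/def2-SVP in the gas phase lowers the barrier, counted from the reactant at its lowest located minimum, by 1.4 kcal/mol. Then comes the enthalpy: going from electronic energy to enthalpy at B3LYP-D3(BJ)/def2-SVP in the gas phase lowers the barrier, counted from the reactant at its lowest located minimum, by 1.7 kcal/mol. The free energy follows as a 24.4 kcal/mol barrier in free energy (harmonic, 1 atm) above the reactant at its lowest located minimum at ωB97M-V/def2-TZVP//B3LYP-D3(BJ)/def2-SVP in the gas phase. With the soft vibrations treated differently, the result is a 23.8 kcal/mol barrier in free energy (low modes after Grimme, 1 atm) above the reactant at its lowest located minimum at ωB97M-V/def2-TZVP//B3LYP-D3(BJ)/def2-SVP in the gas phase. The standard state of a free energy for dissolved species is a fixed reference concentration of one mole per litre, in place of the reference pressure used for a gas. Quoted for that state, the optimised structures yield a 24.4 kcal/mol barrier in free energy (harmonic, 1 M) above the reactant at its lowest located minimum at ωB97M-V/def2-TZVP//B3LYP-D3(BJ)/def2-SVP in the gas phase.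

The starting point of the count is the remaining choice. The path itself ends, on the reactant side, in a minimum of its own. Counted from there, the climb comes out as a 21.4 kcal/mol barrier in electronic energy above the minimum at the reactant end of the path at ωB97M-V/def2-TZVP//B3LYP-D3(BJ)/def2-SVP in the gas phase.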